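`c1cc[cH:8][c:4](-[n:3]2[c:2]([CH3:1])c(c[c:7]2[CH3:6])CNC2CCCCC2)[c:5]1C(F)(F)[F:10]`

A pyrrole ring and a benzene ring form the core of this molecule, joined by a single bond from the ring nitrogen N3 to the ring carbon C4. `c1cc[cH:8][c:4](-[n:3]2[c:2]([CH3:1])c(c[c:7]2[CH3:6])CNC2CCCCC2)[c:5]1C(F)(F)[F:10]` On the far side of the pyrrole, a methylene group leads to a secondary amine nitrogen, and that nitrogen carries a cyclohexane ring. The moving part is the bond N3-C4. The step is a turn around the bond that joins two aromatic rings, by way of the flat form. Next to the axis, C2 bears a methyl group, C7 bears a methyl group, C8 bears a hydrogen and C5 bears a trifluoromethyl group. In the flat form C7 lines up with C8, and C2 with C5. A neural network potential named OrbMol v2 provided the energies and coordinates.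

The forecaster, given only the drawing and the motion, reasoned that the two rings began almost at right angles, with the flanking groups on both rings facing one another across N3-C4. Conjugation across that bond seemed too weak to compete with these contacts. A small tilt was thought likely to remain, as the two sides of the benzene ring were unequal and a fluorine could touch a methyl hydrogen. In the flat form, the forecaster judged, the methyl group on C2 was driven straight into the trifluoromethyl group on C5, the dominant penalty, while the methyl group on C7 pressed against the hydrogen on C8 at a smaller but real cost. The outward splay of substituents on the pyrrole seemed to relieve the contact somewhat, compared with a biaryl built from two benzene rings. The structure was pictured as responding by bending N3-C4 in plane, opening the angles at C4 and C5, staggering the fluorines, rotating the methyl groups and buckling slightly, while the remote aminomethyl side chain was set aside as barely relevant. With three ortho-type groups, one of them large, the forecaster anticipated a high barrier, comparable to that of a stable atropisomer axis.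

The potential imitates ωB97M-V with def2-TZVPD. The calculation follows the turn from minimum to minimum across its saddle point. The angle between the two ring planes goes from about 85° before the turn to 16° at the saddle point and to about 90° after the turn. N3-C4 runs from 1.42 Å before the turn to 1.43 Å at the transition state and to 1.42 Å after the turn. The angle N3-C4-C8 passes from 119° through 115° in the transition structure to 119°. The torsion C7-N3-C4-C5 measures 170° in the transition state. The contacts of the flanking groups complete the geometry. At the transition state, where C7 meets C8, H6···H8 is down to 1.90 Å. Where C2 passes C5, the nearest approach is H1···F10 at 2.15 Å. Only this passage was computed, not the one that brings C7 past C5. The guess of 85° for the twist at the start met the computed value. The energies complete the account. Values are gas-phase electronic energy, counted from the first minimum. The turn costs a barrier of 37.6 kcal/mol. One starting conformer stands behind the barrier. End minus start comes to 0.1 kcal/mol, and the two count as level. The forecast of 27.0 kcal/mol for the barrier turned out 10.6 kcal/mol too low.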